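`CC(=O)[N-:8]/[N+:2](C)=[N:5]/C.C1C[CH:4]=[CH:9]O1`

The two structures differ in one group, the group on N8: an acetyl group in `C/[N:5]=[N+:2](\C)[N-:8]C(C)=O` and a methoxycarbonyl group in `C/[N:5]=[N+:2](\C)[N-:8]C(=O)OC`. Both groups reach N8 through a carbonyl carbon, and that carbon carries a methyl group in the first structure and a methoxy group in the second. The partner in both reactions is the ring alkene `C1=COCC1`.

Where does the changed group stand relative to the reacting atoms? The acetyl reaction is drawn as `CC(=O)[N-:8]/[N+:2](C)=[N:5]/C.C1C[CH:4]=[CH:9]O1>>CC(=O)[N:8]1[N:2](C)[N:5](C)[C@@H:9]2OCC[C@H:4]12`, and the methoxycarbonyl reaction as `COC(=O)[N-:8]/[N+:2](C)=[N:5]/C.C1C[CH:4]=[CH:9]O1>>COC(=O)[N:8]1[N:2](C)[N:5](C)[C@@H:9]2OCC[C@H:4]12`. In each, two bonds form: N5-C9 at the oxygen-bearing alkene carbon, and N8-C4 at the other alkene carbon. A new ring of five atoms closes, and C9-C4 and N2-N5 each drop to a single bond. The changed group sits directly on N8, an atom that gains a bond.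

That leaves three open questions. What does the change do to the barrier? What happens at each of the two forming bonds? Where does each reaction end?

The barrier comes at the start. Unless something else is named, an energy here is an electronic energy at ωB97M-V/def2-TZVP on geometries from B3LYP-D3(BJ)/def2-SVP in the gas phase and a barrier is counted from the separated molecules. In the calculation, from the acetyl member to the methoxycarbonyl member the barrier in electronic energy above the separated molecules at ωB97M-V/def2-TZVP//B3LYP-D3(BJ)/def2-SVP in the gas phase goes down by 1.9 kcal/mol, from 12.5 kcal/mol to 10.6 kcal/mol.

Now the transition states, both of them exo. What of N8-C4, the new bond on the changed atom itself? Bond orders are Wiberg bond orders in the IAO basis, at B3LYP-D3(BJ)/def2-SVP. For this bond and for the overall progress of the two bonds, the two members are about the same in the N8-C4 distance, the mean share of their change in bond order that the two forming bonds have made and the synchronicity, all at the transition state.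

What of the other new bond, at the far end of the dipole from the changed group? N5-C9 at the transition state of the methoxycarbonyl member, 2.14 Å, is longer than that bond at the transition state of the acetyl member, 2.10 Å.

How do the two new bonds compare within each member? In the acetyl reaction, N5-C9 at the transition state of the acetyl member, 2.10 Å, is shorter than N8-C4, 2.18 Å. In the methoxycarbonyl reaction, N5-C9 at the transition state of the methoxycarbonyl member, 2.14 Å, and N8-C4, 2.17 Å, are about the same. Bond orders give the same member's account: at the transition state of the methoxycarbonyl member, N5-C9 and N8-C4 are about equally far along.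

Where on the path do these saddle points stand? The transition state is early in both members.

Where does each reaction end, once both rings are closed? For the two products, the reaction energy in electronic energy between the separate, relaxed molecules of the two sides at ωB97M-V/def2-TZVP//B3LYP-D3(BJ)/def2-SVP in the gas phase for the acetyl member, -47.2 kcal/mol, is higher than that for the methoxycarbonyl member, -50.0 kcal/mol.

One comparison remains, from the method behind the geometries. There, the barrier in electronic energy above the separated molecules at B3LYP-D3(BJ)/def2-SVP in the gas phase for the acetyl member, 4.7 kcal/mol, is higher than that for the methoxycarbonyl member, 2.5 kcal/mol.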